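The forecaster had before it the drawn structures, the list of bonds that change, and the conditions of the calculation; it had no energy, no distance and no bond order. The open chain is `C[C:2](C)=[C:7](N)/[CH:5]=[CH:9]/N`, a run of four carbons, C2, C7, C5 and C9, with two methyl groups on C2 and an amino group each on C7 and C9. The product is the four-membered ring `C[C:2]1(C)[C:7](N)=[CH:5][CH:9]1N`. In the drawings C2-C9 forms, C7-C2 drops to a single bond, C7-C5 rises to a double bond, and C5-C9 drops to a single bond. The reacting atoms make a ring of four atoms at the transition state.

From these structures the forecaster reasoned that closing the two ends of the chain would cost conjugation and would build a small ring, so that the step should run uphill. It reasoned that the amino group on C9 would be cut off from the pi system once C9 became saturated, and that this loss should make the closure costlier still. The forecaster argued that the lone pair of that amino group might steady the twisted transition state, and that the two methyl groups might help to bring C2 toward C9. The forecaster concluded that the barrier should stay in the range it held to be usual for such a closure. For a step expected to be uphill, the forecaster inferred that the transition state should be late. The forecaster expected a C2-C9 distance on the longer side of what it thought usual for such saddle points.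

The geometry comes next. In the calculation the path has a single stage. The saddle point shows C2-C9 measuring 2.21 Å at the transition state. The calculation then gives C2-C9 measuring 1.61 Å at the product end of the path. For what follows, the charges are IAO charges and the bond orders are of Wiberg's kind, in the IAO basis. The calculation gives a C2-C9 bond order of 0.45 at the transition state, and C2-C9 has covered 47% of the way to its product bond order. Around the ring it gives a C7-C2 bond order of 1.22, a C7-C5 bond order of 1.49 and a C5-C9 bond order of 1.25. The two ends of the chain carry a charge of -0.07 e on C2 and a charge of 0.01 e on C9.

How high is the saddle point? For the energies, the level is B3LYP-D3(BJ)/def2-SVP in the gas phase and the energies are given in electronic energy, unless something else is named; a barrier is counted from the minimum at the reactant end of the path. The calculation gives a barrier of 31.5 kcal/mol in electronic energy above the minimum at the reactant end of the path at B3LYP-D3(BJ)/def2-SVP in the gas phase. For the step as a whole it gives a reaction energy of 8.5 kcal/mol in electronic energy between the minima at the two ends of the path at B3LYP-D3(BJ)/def2-SVP in the gas phase. With the other functionals, on this one geometry the barrier in electronic energy above the minimum at the reactant end of the path in the gas phase comes to 34.4 kcal/mol at M06-2X/def2-TZVP, 33.2 kcal/mol at ωB97M-V/def2-TZVP and 31.5 kcal/mol at B3LYP-D3(BJ)/def2-SVP.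

The guesses can now be taken one by one. On the distance: the blind forecast of 2.15 Å for C2-C9 at the transition state came out 0.06 Å too short, which counts as a hit. On the place of the saddle point along the path: the blind forecast that the transition state would be late does not hold: the saddle point is central. On the energy: the blind forecast of 40.0 kcal/mol for the barrier in electronic energy above the minimum at the reactant end of the path at B3LYP-D3(BJ)/def2-SVP in the gas phase came out 8.5 kcal/mol too high.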